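The question: in `C[C:4](=[O:9])[C:3](C)(C)[O:7]O>>C[C@:4]1([O:7]O)[O:9][C:3]1(C)C`, which bonds change, and what barrier does the step carry? Two carbon-oxygen bonds form, a carbon-oxygen bond breaks and a carbon-oxygen double bond becomes a single bond: this pattern the step shares with the other members of its class, steps that start from one molecule, all from two public data sets, all recomputed alike. In the steps of one class the same bonds change and the same ones share an atom; the members have at most 10 non-hydrogen atoms. The reactant is one open-chain molecule, a ketone with a hydroperoxy group on the carbon next to its carbonyl carbon. The carbonyl carbon C4 bears a methyl group and the doubly bonded O9, and its third neighbour is C3. C3 carries two methyl groups and the hydroperoxy group and has no hydrogen. O7 is the oxygen of that group bonded to C3, and the second oxygen of the group carries the hydrogen. The hydroperoxy group changes carbon: C3-O7 breaks and C4-O7 forms. O9 takes up the place on C3 that the group gives up: C3-O9 forms, and C4-O9 drops to a single bond. At the saddle point the reacting atoms form a ring of four atoms. New in the product is a three-membered ring of C3, C4 and O9, in which C4 now bears the hydroperoxy group through O7 beside its methyl group, with one configuration drawn at that carbon. Counted from the minimum at the reactant end of the path: electronic energies, gas phase, geometries from B3LYP-D3(BJ)/def2-SVP throughout. This step's barrier reads 58.0 kcal/mol at B3LYP/def2-SVP and 57.9 kcal/mol at B3LYP-D3(BJ)/def2-SVP, a move by -0.1 kcal/mol. That move has a median of -0.2 kcal/mol in its class (72 steps computed alike) and runs from -0.8 kcal/mol to +0.4 kcal/mol in eight of ten: this step lies inside that span. A small median move, -0.2 kcal/mol: the allowance is what to mind; the barrier at B3LYP-D3(BJ)/def2-SVP of a next step computed alike is estimated by its barrier at B3LYP/def2-SVP with the class's median added, give or take 0.6 kcal/mol: in the class itself that held for eight of ten or more of the steps. With nothing added this step's barrier at B3LYP/def2-SVP lies 0.1 kcal/mol from the one at B3LYP-D3(BJ)/def2-SVP; the class's median brings it to 57.8 kcal/mol, which is 0.1 kcal/mol off: within the allowance. The 72 steps counted include this step.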